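What could the forecaster see, and what was hidden from it? It saw the drawn structures, the list of bonds that change, and the kind of calculation that was asked for. It saw no number. The reactant is `N=[C:3]=[CH:1][CH2:9]O` and the product is `[H]/N=[CH:3]/[CH:1]=[CH:9]\O`. In the reactant H9 is bonded to C9, the carbon that also bears the hydroxyl group. In the product the former H9 is bonded to C3, the carbon that is doubly bonded to nitrogen. C3-H9 forms and C9-H9 breaks. C1 is bonded to both carbons, so the reacting atoms C3, C1, C9 and H9 make up a ring of four.

What has to be known to guess a barrier from that? The forecaster reasoned that a ring of four atoms would give the bridging hydrogen poor overlap with both carbons. It expected a conjugated product and thought the energy released would help the barrier only in part. The forecaster argued that the hydroxyl group on C9 should ease the loss of H9, and it guessed that this would not change the character of the step. On those reasons it expected a high barrier. For the geometry, the forecaster pictured H9 bridging C3 and C9 with both partial bonds stretched. It expected the breaking bond to be the shorter of the two, since it thought that a step releasing energy should keep the saddle point somewhat nearer the reactant. Its committed guess was that the transition state would be central.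

Where does H9 stand at the saddle point? The calculation gives lengths of 1.41 Å for C3-H9 and 1.53 Å for C9-H9 at the transition state. The guess that the breaking bond would be the shorter of the two does not hold. Lengths alone do not say how much bonding is left, and a second measure needs its definition: by bond order is meant the Wiberg bond order in the IAO basis, by charge the IAO charge, at B3LYP-D3(BJ)/def2-SVP on the data set's geometries. By that measure the calculation gives C3-H9 with a bond order of 0.46 at the transition state and C9-H9 with a bond order of 0.40. On how far each has changed: C3-H9 stands at 49% of its change in bond order, and C9-H9 stands at 58% of its change in bond order. What of the carbon skeleton and of the hydrogen itself? The calculation finds C9-C1 with a bond order of 1.22 and C1-C3 with a bond order of 1.50, with H9 with a charge of 0.04 e.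

How high is the saddle point, and by which convention is that counted? The convention is this: unless something else is named, an energy here is an electronic energy at B3LYP-D3/TZVP in the gas phase, and a barrier is counted from the reactant as the data set optimised it on its own. The energies are the RGD1 data set's own, at B3LYP-D3/TZVP; the set assigned the saddle point to this reaction with a trained classifier and reports no path followed from it at a DFT level; bond orders and charges are ours, at B3LYP-D3(BJ)/def2-SVP on the data set's geometries. The calculation gives a 54.0 kcal/mol barrier in electronic energy at B3LYP-D3/TZVP in the gas phase (above the reactant as the data set optimised it on its own). Between the two sides it gives a reaction energy of -12.9 kcal/mol in electronic energy at B3LYP-D3/TZVP in the gas phase (between the molecules of the two sides, each as the data set optimised it on its own). For the way back it gives a 66.8 kcal/mol reverse barrier in electronic energy at B3LYP-D3/TZVP in the gas phase (above the product as the data set optimised it on its own).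

Now the verdicts, one by one. On the height: the blind forecast of 58.0 kcal/mol for the barrier in electronic energy at B3LYP-D3/TZVP in the gas phase (above the reactant as the data set optimised it on its own) came out 4.0 kcal/mol too high. On the forming bond: the blind forecast of 1.48 Å for C3-H9 at the transition state came out 0.07 Å too long, which counts as a hit. On the breaking bond: the forecast of 1.42 Å for C9-H9 came out 0.11 Å too short, which counts as a hit. On the place of the saddle point between the two sides: the blind forecast that the transition state would be central holds: the saddle point is central.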